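`O=C(CCC([C:4](=[CH2:3])NC(CCC(F)(F)F)=O)=O)O.C[CH:1]C`

How close do C1 and C3 stand at the transition state of this radical addition, and what does the step cost?

Reaction as drawn: `O=C(CCC([C:4](=[CH2:3])NC(CCC(F)(F)F)=O)=O)O.C[CH:1]C>>[CH:1]([CH2:3][C:4](C(CCC(=O)O)=O)NC(CCC(F)(F)F)=O)(C)C`

In kind, the step is an addition of a carbon radical at the unsubstituted end of an alkene that bears a carbonyl group.

Reading the drawing, note to self: one bond forms, C3-C1, and the drawing shows no bond breaking. C3 is the methylene carbon of the substrate. C1 is the radical carbon of the isopropyl radical, and it carries two methyl groups and one hydrogen. C3-C4 drops to a single bond. In the product the radical carbon is C4.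

What sits on C4? An amide nitrogen, whose acyl chain ends in a trifluoromethyl group, and a ketone carbonyl, whose chain ends in a carboxylic acid. Both groups stay on C4 on the two sides of the arrow.

Open questions: how far apart are C1 and C3 in the transition structure? How much has C3-C4 stretched there? How large is the barrier, and where does the step finish?

The optimised transition state has C3-C1 at 2.43 Å at the transition state, beside C3-C4 at 1.35 Å at the saddle point. For comparison, the substrate has a C3-C4 length of 1.33 Å at the reactant end of the path. The product has C3-C1 measuring 1.55 Å at the product end, beside C3-C4 at 1.49 Å at the product end of the path.

Now the energies, where values are gas-phase electronic energy, measured from the partners' complex. Behind the energies and structures stands a neural network potential named OrbMol v2.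

The addition of the isopropyl radical to C3 has a barrier of 3.8 kcal/mol. The step finishes with a reaction energy of -33.8 kcal/mol between the two end minima. One arrangement and conformer of the partners was followed, and a lower one may exist. The potential approximates ωB97M-V with def2-TZVPD.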